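The reaction drawn as `C[C:4](=[CH2:5])[CH2:7][S@@:2](C)=[N:9]C(=O)c1cccc(F)c1>>C[C:4]([CH2:5][N:9](C(=O)c1cccc(F)c1)[S:2]C)=[CH2:7]` starts from a sulfur atom, S2, that carries a methyl group, the methylene carbon C7 and, through a double bond, N9. N9 bears a carbonyl group whose benzene ring has a fluorine in the meta position. C7 is joined to C4, which holds a methyl group and, through a double bond, the terminal methylene carbon C5. The reacting atoms thus form an open chain, C5, C4, C7, S2, N9, with C5 and N9 at its two ends. Comparing the two sides of the drawing, the C5-N9 bond forms and the C7-S2 bond breaks in the same step. C4-C7 rises to a double bond, and C5-C4 and S2-N9 each drop to a single bond. S2 stays attached to N9 and keeps its methyl group, while the acyl group on N9 and the methyl group on C4 remain as they were. As drawn, from left to right, this step is a [2,3] rearrangement of an allyl sulfilimine to an N-allyl sulfenamide.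

The saddle point and the minima on both sides were optimised at B3LYP-D3(BJ)/def2-SVP in the gas phase. B3LYP-D3(BJ)/6-31G(d) and ωB97M-V/def2-TZVP enter as single points on those structures. This discussion is confined to that one saddle point and offers no ranking of the levels. Two questions are open. What does leaving the geometry's own level do to the barrier? And how high is the barrier at each level?

Unless something else is named, an energy here is an electronic energy at B3LYP-D3(BJ)/def2-SVP in the gas phase and a barrier is counted from the reactant at its lowest located minimum. Staying with one functional and changing the basis set comes next: from B3LYP-D3(BJ)/def2-SVP to B3LYP-D3(BJ)/6-31G(d)//B3LYP-D3(BJ)/def2-SVP the barrier, counted from the reactant at its lowest located minimum, moves by 0.0 kcal/mol: the two values count as about the same; both barriers are in electronic energy in the gas phase. The remaining level changes functional and basis set at once, and with B3LYP-D3(BJ)/def2-SVP as the reference, ωB97M-V/def2-TZVP//B3LYP-D3(BJ)/def2-SVP gives a barrier, counted from the reactant at its lowest located minimum, that is 11.6 kcal/mol higher, in electronic energy in the gas phase. Turning to the barriers themselves, one set of structures, the saddle point and the minima on both sides as optimised at B3LYP-D3(BJ)/def2-SVP, gives a barrier in electronic energy above the reactant at its lowest located minimum in the gas phase of 15.6 kcal/mol at B3LYP-D3(BJ)/def2-SVP, 15.6 kcal/mol at B3LYP-D3(BJ)/6-31G(d) and 27.2 kcal/mol at ωB97M-V/def2-TZVP.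

A further question concerns the product: where does it lie against the reactant at each level? The geometry's own level assigns this rearrangement a reaction energy that comes to -23.4 kcal/mol between the reactant and the product, each at its lowest located minimum, in electronic energy at B3LYP-D3(BJ)/def2-SVP in the gas phase. The single point with the other basis set yields a reaction energy that comes to -21.2 kcal/mol between the reactant and the product, each at its lowest located minimum, in electronic energy at B3LYP-D3(BJ)/6-31G(d)//B3LYP-D3(BJ)/def2-SVP in the gas phase. The remaining single point yields a reaction energy that comes to -15.8 kcal/mol between the reactant and the product, each at its lowest located minimum, in electronic energy at ωB97M-V/def2-TZVP//B3LYP-D3(BJ)/def2-SVP in the gas phase.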